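`[CH2:6]=[S+:5][O-:2].O=C/[CH:4]=[CH:1]/c1ccco1`

Start with the ring of five reacting atoms at the transition state: C6, S5, O2, C1 and C4. Here is the reaction they belong to: `[CH2:6]=[S+:5][O-:2].O=C/[CH:4]=[CH:1]/c1ccco1>>O=C[C@H:4]1[CH2:6][S:5][O:2][C@@H:1]1c1ccco1`. What are you looking at on the left? One partner, `[CH2:6]=[S+:5][O-:2]`, is a chain of three atoms. C6 is a methylene carbon doubly bonded to S5, and S5 carries a formal plus charge and a singly bonded O2 with a formal minus charge. The other partner, `O=C/[CH:4]=[CH:1]/c1ccco1`, has C4 and C1 joined by a double bond, with an aldehyde group on C4 and a furan ring on C1.

Now read across to the right. What is the product? It is `O=C[C@H:4]1[CH2:6][S:5][O:2][C@@H:1]1c1ccco1`. How many new bonds do you need to get there? Two bonds form, C6-C4 and O2-C1. Which end goes where? The methylene carbon C6 meets the carbon that carries the aldehyde group, and the oxygen O2 meets the carbon that carries the furan ring. C6-S5 drops to a single bond, and C4-C1 drops to a single bond. Follow the atoms round and you get a ring that runs C4, C6, S5, O2, C1 and back to C4. What has become of the formal charges? They are gone from the drawing, and S5 is a neutral sulfur with single bonds to C6 and O2. The aldehyde group and the furan ring stay where they were, and C4 and C1 are drawn as stereocentres in the product. All of these changes belong to the same step. The transition state of this step is endo, with the aldehyde's carbonyl group s-cis to the reacting C4-C1 double bond.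

Each number in a solvent rests on single points at the gas-phase geometries, in electronic energy at B3LYP-D3(BJ)/def2-SVP, and is set against the gas phase; the barrier is counted from the complex of the two partners; up to 0.5 kcal/mol counts as about the same. Keep your eye on C6, S5, O2, C1 and C4. In the calculation, this step has a barrier of 14.7 kcal/mol in the gas phase. Acetonitrile lowers the barrier by 1.2 kcal/mol in the conductor-like model and lowers it by 2.1 kcal/mol in SMD. Toluene lowers the barrier by 0.6 kcal/mol in the conductor-like model and lowers it by 1.2 kcal/mol in SMD. Of the two solvents in the conductor-like model, acetonitrile gives the lower barrier, by 0.6 kcal/mol. S5 stands between C6 and O2 on both sides of the arrow. Charges are IAO charges. The labelled atoms are, as drawn, C6, S5 and O2 of the first partner and C4 and C1 of the second, and at them C6-C4 and O2-C1 form and C6-S5 and C4-C1 drop to single bonds. Signs aside, the labelled atoms bear 0.52 e less charge at the transition state than at the reactant end of the path. Of every 100 steps computed alike whose labelled atoms bear over 0.10 e less charge, signs aside, at the transition state, acetonitrile in the conductor-like model lowers the barrier in 30, leaves it about the same in 35 and raises it in 35: this step is one of the 30 with the lower barrier; in SMD acetonitrile lowers this step's barrier. Oxidised sulfur needs a larger basis than def2-SVP. On the same geometries the more reliable ωB97M-V/def2-TZVP gives this step a gas-phase barrier of 21.9 kcal/mol.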